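In the reaction as drawn, `C[C@@H:4]1[C:7](=[O:6])[CH2:8][CH:3]=[C:2]1c1ccc(Cl)cc1>>C/[CH:4]=[C:2](/c1ccc(Cl)cc1)[CH:3]=[CH2:8].[C-:7]#[O+:6]`, a methyl group and one hydrogen sit on C4, a para-chlorophenyl group sits on C2, and the carbonyl carbon C7 stands between C4 and the methylene carbon C8. The step drawn here, read from left to right, is a cheletropic loss of carbon monoxide from a cyclic ketone to a diene. The reactant is a five-membered ring made of C7, C4, C2, C3 and C8, with the carbonyl oxygen O6 on C7 and a carbon-carbon double bond between C2 and C3. C4 is the one stereocentre of the molecule, and its configuration is specified in the drawing. C2 bears no hydrogen, C3 bears one and C8 bears two. The chlorine stands on the aryl ring para to the carbon attached to C2, and that ring takes no part in the bond changes. Two bonds break in this step: C4-C7 and C8-C7, the two ring bonds of the carbonyl carbon. C7 departs with O6 as carbon monoxide, drawn with a triple bond, a formal negative charge on C7 and a formal positive charge on O6; in the ketone, C7-O6 is drawn as a double bond. C4-C2 rises to a double bond, C3-C8 rises to a double bond, and C2-C3 drops to a single bond. What remains is the open-chain diene `[CH2:8]=[CH:3]/[C:2](=[CH:4]\C)c1ccc(Cl)cc1`, in which C8 is a methylene end and C4 bears the methyl group and one hydrogen, with that methyl group drawn trans to the aryl group across the new double bond. Geometries from B3LYP-D3(BJ)/def2-SVP; on them electronic energies in the gas phase, barriers from the reactant at its lowest located minimum. At B3LYP-D3(BJ)/def2-SVP this step's barrier is 57.0 kcal/mol, at B3LYP-D3(BJ)/def2-TZVP 52.9 kcal/mol: a move by -4.1 kcal/mol. Among the 378 steps of its class computed alike the median move is -3.5 kcal/mol; between -4.0 kcal/mol and -2.7 kcal/mol lie eight of ten: this step lies under the lower end of that span. In eight of ten or more of these steps the class's median, added to the barrier at B3LYP-D3(BJ)/def2-SVP, gave the barrier at B3LYP-D3(BJ)/def2-TZVP to within 0.8 kcal/mol: on a next step of the class computed alike allow for that much. Tried on this step: 53.5 kcal/mol expected, 52.9 kcal/mol found at B3LYP-D3(BJ)/def2-TZVP: off by 0.6 kcal/mol, inside the allowance.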